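`Brc1ccc([C:8](c2ccc(Br)cc2)=[O+:4][O-:7])cc1.[OH2:5]`

C8-O5 forms, O7-H5 forms and O5-H5 breaks, as labelled on this drawing: `Brc1ccc([C:8](c2ccc(Br)cc2)=[O+:4][O-:7])cc1.[OH2:5]>>Brc1ccc([C:8](c2ccc(Br)cc2)([O:4][OH:7])[OH:5])cc1`. As drawn, from left to right, this step is an addition of the O-H bond of a single water or alcohol molecule across a carbonyl oxide, computed in the gas phase. On the left stands the carbonyl oxide `[O-:7][O+:4]=[C:8](c1ccc(Br)cc1)c1ccc(Br)cc1`. Its central carbon, C8, carries two aromatic rings and is joined by a double bond to O4. Each ring is a benzene ring with a bromine para to its link to C8. O4 bears the formal positive charge and is bonded onward to O7, the end oxygen, which bears the formal negative charge. Beside it stands one water molecule, `[OH2:5]`: O5 with two hydrogens, one of them H5. On the right stands one neutral molecule, `[OH:7][O:4][C:8]([OH:5])(c1ccc(Br)cc1)c1ccc(Br)cc1`, which holds every atom of the two molecules on the left. The water oxygen O5 is now bonded to the central carbon, and H5 passes from O5 to the end oxygen O7. C8-O4 drops to a single bond. Both formal charges are gone on the product side. C8 has three neighbours on the left and four on the right: O4, O5 and one ring carbon from each ring. O5 carries the remaining water hydrogen and stands on C8 as a hydroxy group. O4, O7 and H5 make up a hydroperoxy group on that same carbon. By reaction energy is meant the difference between the separate, relaxed molecules of the two sides; both levels are run on one set of geometries, from B3LYP-D3(BJ)/def2-SVP; electronic energies in the gas phase are used throughout. From B3LYP/def2-SVP to B3LYP-D3(BJ)/def2-SVP this step's reaction energy goes from -37.1 kcal/mol to -40.5 kcal/mol, a shift of -3.4 kcal/mol. For this class (95 counted steps), the shift has its median at -4.5 kcal/mol; -6.9 kcal/mol to -2.8 kcal/mol holds eight of ten; among those counted, this step lies inside that span. With a further step of this class in hand, the reaction energy at B3LYP-D3(BJ)/def2-SVP is estimated as the one at B3LYP/def2-SVP less 4.5 kcal/mol, allowing 2.4 kcal/mol (how far that span reaches from its median); the margin is on the shift between the two levels alone, not on how accurate either level is. On this step: -37.1 kcal/mol less 4.5 kcal/mol gives -41.6 kcal/mol, where B3LYP-D3(BJ)/def2-SVP gives -40.5 kcal/mol; the difference, 1.1 kcal/mol, is inside the margin.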